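`CC[c:4]1o[cH:3][cH:1][cH:5]1.CC(=O)/[CH:7]=[CH:9]/Cl`

What does a chlorine atom in place of the ethyl group on C4 of the furan do to the barrier of its cycloaddition with `CC(=O)/[CH:7]=[CH:9]/Cl`, and what does it do to the transition state?

The answer starts from the structures. The ethyl member uses `CC[c:4]1[cH:5][cH:1][cH:3]o1` and the chloro member uses `Cl[c:4]1[cH:5][cH:1][cH:3]o1`; the two reactions differ in that group and in nothing else. In the furan ring, C4 is bonded to the ring oxygen and to C5, and C3 is the other carbon on that oxygen. In the partner, C7 carries the acetyl group and C9 carries a chlorine atom. Two bonds form, C4-C7 and C3-C9. C4-C5, C1-C3 and C7-C9 each drop to a single bond, and C5-C1 rises to a double bond. The ring oxygen ends up as a bridge. The group that varies sits directly on C4, an atom that gains a bond.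

Three questions are open. How high is the barrier in each member? How far has each new bond come at the transition state? Where does the step end?

For the energies, unless something else is named, an energy here is an electronic energy at ωB97M-V/def2-TZVP on geometries from B3LYP-D3(BJ)/def2-SVP in the gas phase, and a barrier is counted from the separated molecules. On the barrier, from the ethyl member to the chloro member the barrier in electronic energy above the separated molecules at ωB97M-V/def2-TZVP//B3LYP-D3(BJ)/def2-SVP in the gas phase goes up by 2.0 kcal/mol, from 17.9 kcal/mol to 19.9 kcal/mol.

Now the transition states. In each member the reacting atoms form a ring of six atoms, and the shape is exo, with the acetyl carbonyl group s-cis to the C7-C9 double bond. The bond orders are of Wiberg's kind, in the IAO basis, at B3LYP-D3(BJ)/def2-SVP. The substituted carbon points to C4-C7 as the bond to ask about, and its partner C3-C9 comes next. How far has each of them come in the two members? The two members are about the same in the mean share of their change in bond order that the two forming bonds have made, the share of its change in bond order that C4-C7 has made and the share of its change in bond order that C3-C9 has made, all at the transition state.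

Which of the two bonds is further along within each member? At the transition state of the ethyl member, C3-C9 is further along than C4-C7, and at the transition state of the chloro member, C4-C7 is less advanced than C3-C9.

How evenly do the two bonds change? The synchronicity at the transition state of the chloro member, 0.68, is larger than that at the transition state of the ethyl member, 0.58. And where on the path does the saddle point stand? In the calculation, the transition state is central in both members.

The step ends in the bridged adducts `CC[C@@]12C=C[C@@H](O1)[C@H](Cl)[C@H]2C(C)=O` and `CC(=O)[C@H]1[C@H](Cl)[C@@H]2C=C[C@@]1(Cl)O2`. For the energy of that step, the reaction energy in electronic energy between the separate, relaxed molecules of the two sides at ωB97M-V/def2-TZVP//B3LYP-D3(BJ)/def2-SVP in the gas phase for the chloro member, -16.0 kcal/mol, is lower than that for the ethyl member, -13.8 kcal/mol.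

How do the barriers compare on the method of the geometries themselves? In the calculation, the barrier in electronic energy above the separated molecules at B3LYP-D3(BJ)/def2-SVP in the gas phase for the chloro member, 15.2 kcal/mol, is higher than that for the ethyl member, 13.7 kcal/mol.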